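We begin at the reactant end of the path, with the whole step written on the board: `O=C1CC[N+:2](=[CH2:3])[N-:8]1.CO[C:6](C)=[CH2:1]>>CO[C@@:6]1(C)[CH2:3][N:2]2CCC(=O)[N:8]2[CH2:1]1`.

As drawn, from left to right, this step is a 1,3-dipolar cycloaddition of an azomethine imine to an alkene.

Let us read the left side slowly, atom by atom. One partner, `[CH2:3]=[N+:2]1CCC(=O)[N-:8]1`, is built on a five-membered ring. That ring holds N2 and N8 side by side, and from N2 it runs through two methylene groups to a carbonyl carbon, which closes back onto N8. N2 carries the formal positive charge and a double bond out of the ring to the methylene carbon C3. N8 carries the formal negative charge. So C3, N2 and N8 make a chain of three atoms with N2 in the middle. The other partner, `[CH2:1]=[C:6](C)OC`, has one carbon-carbon double bond, between C6 and the terminal methylene carbon C1. C6 bears a methoxy group and a methyl group; C1 bears two hydrogens.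

Now the right side. C3 is bonded to C6 and N8 to C1, so a new ring closes through C3, N2, N8, C1 and C6. The product as drawn has two five-membered rings that share one nitrogen-nitrogen bond. Two bonds form, C3-C6 and N8-C1. C3-N2 drops to a single bond, and C6-C1 drops to a single bond. The formal charges are gone from the drawing on that side. This path runs through the exo transition state. Endo and exo go by the alkene's methyl group here, and not by its ether group.

Let us fix our terms for walking the path: the setting, unless another is named: electronic energy, B3LYP-D3(BJ)/def2-SVP, the gas phase, with a barrier measured from the complex of the two partners. The charges are IAO charges and the bond orders are of Wiberg's kind, in the IAO basis.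

We put our eyes on the two pairs of atoms, C3 with C6 and N8 with C1. 24% of the way along the stretch of the path in which the bonds change, the electronic energy at B3LYP-D3(BJ)/def2-SVP in the gas phase lies 17.8 kcal/mol above the complex of the two partners; C3-C6 measures 2.41 Å (bond order 0.14), N8-C1 measures 2.44 Å (0.13).

Where does the transition state lie? The transition state is reached at 45% of the stretch of the path in which the bonds change.

How high is it? The climb comes out as a barrier of 22.1 kcal/mol at B3LYP-D3(BJ)/def2-SVP in the gas phase, in electronic energy, above the complex of the two partners. Beside it stands a barrier of 24.4 kcal/mol at ωB97M-V/def2-TZVP//B3LYP-D3(BJ)/def2-SVP in the gas phase, in electronic energy, above the complex of the two partners.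

How far have the two forming bonds come at the transition state? The two forming bonds have made 37% of their change in bond order at the transition state, on average: by that measure (under 40% early, over 60% late) it is early; where it lies on the way, in per cent of the stretch, is another measure.

As for the path as a whole, along the path the bonds change in one stage.

We return to C3-C6 and N8-C1 just beyond the saddle point. 50% of the way along the stretch of the path in which the bonds change, the electronic energy at B3LYP-D3(BJ)/def2-SVP in the gas phase lies 21.6 kcal/mol above the complex of the two partners; C3-C6 measures 2.04 Å (bond order 0.50), N8-C1 measures 2.20 Å (0.39). The point at 50% of that stretch is not the path's end: its energy stands 50.3 kcal/mol above the minimum at the product end of the path. The calculation gives a reaction energy of -28.7 kcal/mol at B3LYP-D3(BJ)/def2-SVP in the gas phase, in electronic energy, between the minima at the two ends of the path.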